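I begin with what the forecaster could see. It had the structures, the bonds that change, the level and the medium. It had no number of the calculation.

I read the drawing the same way. The reactant `O=[S:8]1(=O)[CH2:1][CH:3]=[CH:6][C@@H:4]1c1cccc(Cl)c1` is a five-membered ring with one sulfur and four carbons. The sulfur carries two oxygens. C1 is a methylene carbon joined to S8. C4 is also joined to S8, and it carries the chlorophenyl group. C3 and C6 hold the double bond of the ring. C1-S8 breaks. C4-S8 breaks. C1-C3 rises to a double bond. C6-C4 rises to a double bond. C3-C6 drops to a single bond. Sulfur dioxide leaves, and the chlorophenyl diene remains.

Now the forecaster's reasoning. It reasoned that cleavage of C4-S8 would spread radical-like character into the aryl ring. It reasoned that C1 would get no such help. The forecaster expected C4-S8 to be stretched further than C1-S8 at the saddle point. It expected the sulfur to stay more tightly bound to C1. It thought both bonds would be clearly lengthened. The forecaster judged that the diene could form only once both had weakened.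

The forecaster judged the parent ring to need moderate heating. It expected the aryl group on C4 to lower that barrier through the same delocalized character. It expected conjugation in the emerging diene to help as well. The meta chlorine should have little effect. The forecaster pictured the saddle point in the middle of the coordinate. It reasoned that both bonds would be stretched without being severed. It expected the diene geometry to be only partly developed.

I turn to the calculation. The path has a single stage. The saddle point on it has a single imaginary frequency of 291i cm-1. Of the stretching of the two breaking bonds in the imaginary mode, C1-S8 makes up 68%.

I take one bond at a time. The path opens with C1-S8 at 1.84 Å at the reactant end of the path. The optimised saddle point has C1-S8 at 2.21 Å at the transition state. The forecast of 2.25 Å for C1-S8 was 0.04 Å too long, which counts as a hit.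

The other bond is next. Its start is C4-S8 at 1.88 Å at the reactant end of the path, and the saddle point holds C4-S8 at 2.42 Å at the transition state. The forecast of 2.55 Å for C4-S8 was 0.13 Å too long, which counts as a hit.

Now the energy. Barriers are counted from the reactant at its lowest located minimum; unless something else is named they are given in electronic energy, in the gas phase, at ωB97M-V/def2-TZVP//B3LYP-D3(BJ)/def2-SVP. The overall balance of the step is a reaction energy of 13.5 kcal/mol in electronic energy between the separate, relaxed molecules of the two sides at ωB97M-V/def2-TZVP//B3LYP-D3(BJ)/def2-SVP in the gas phase. For the climb itself I get a barrier in electronic energy above the reactant at its lowest located minimum at ωB97M-V/def2-TZVP//B3LYP-D3(BJ)/def2-SVP in the gas phase that comes to 29.5 kcal/mol. The blind forecast of 30.0 kcal/mol for the barrier in electronic energy above the reactant at its lowest located minimum at ωB97M-V/def2-TZVP//B3LYP-D3(BJ)/def2-SVP in the gas phase was 0.5 kcal/mol too high, which counts as a hit.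

How far have the bonds come? The charges are IAO charges and the bond orders are of Wiberg's kind, in the IAO basis, at B3LYP-D3(BJ)/def2-SVP. I check the sulfur, with 1.89 e on S8 at the reactant end of the path and 1.52 e on S8 at the transition state. At the saddle point I read C1-S8 with a bond order of 0.40 and C4-S8 with a bond order of 0.28. The carbon chain has C1-C3 with a bond order of 1.33, C6-C4 with a bond order of 1.34 and C3-C6 with a bond order of 1.52. C1-S8 has covered 46% of the way to its product bond order. C4-S8 has covered 62% of the way to its product bond order. The two breaking bonds have made 54% of their change in bond order on average. The blind forecast that the transition state would be central holds: the saddle point is central.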